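The azide `[N-:4]=[N+:8]=[N:3]c1c(F)c(F)c(F)c(F)c1F` carries a pentafluorophenyl ring on N3, the nitrogen at one end of its chain of three. N8 stands in the middle, and N4 at the other end bears no substituent. The cyclopropene `C[C:1]1=[CH:7]C1` has its double bond between C1 and C7, in a ring of three carbons. C1 bears a methyl group, C7 bears a hydrogen, and the third ring carbon is a methylene group.

Each end of the azide can meet each end of the double bond. Which pairs of atoms can join?

One pairing joins the substituted nitrogen to the methyl-bearing carbon: `Fc1c(F)c(F)c([N:3]=[N+:8]=[N-:4])c(F)c1F.C[C:1]1=[CH:7]C1>>C[C@:1]12C[C@H:7]1[N:4]=[N:8][N:3]2c1c(F)c(F)c(F)c(F)c1F`. Here N3-C1 and N4-C7 form, and the route is called the methyl-bearing carbon at substituted nitrogen path. The other pairing swaps the two carbons: `Fc1c(F)c(F)c([N:3]=[N+:8]=[N-:4])c(F)c1F.C[C:1]1=[CH:7]C1>>C[C@@:1]12C[C@@H:7]1[N:3](c1c(F)c(F)c(F)c(F)c1F)[N:8]=[N:4]2`. There N3-C7 and N4-C1 form, and the route is called the methyl-bearing carbon at terminal nitrogen path. Each product holds a ring of five atoms, made of the three nitrogens with C1 and C7, fused to the ring of three carbons. C1-C7 drops to a single bond on both routes. N3-N8 drops to a single bond on both routes as well. The products differ in what stands next to the nitrogen with the aryl ring: a carbon with a methyl group on one route, a carbon with a hydrogen on the other.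

Which pairing should have the lower barrier? The forecaster reasoned that the pentafluorophenyl ring would pull electron density out of the azide. It reasoned that the decisive orbital interaction would be that of the filled orbital of the alkene with the empty orbital of the azide. The forecaster expected the empty orbital to be concentrated at N4. It expected the methyl group on C1 to push density toward C7. The forecaster thought that the best match would then be C7 with N4 and C1 with N3. A contact between the methyl group and the aryl ring would cost something on this route, and the forecaster judged that the electronic preference would outweigh it. The forecaster expected that the methyl-bearing carbon at substituted nitrogen path would have the lower barrier.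

Unless the sentence names something else, read every energy as electronic energy at ωB97M-V/def2-TZVP on geometries from B3LYP-D3(BJ)/def2-SVP in the gas phase and every barrier as measured from the separated molecules. The blind forecast that the methyl-bearing carbon at substituted nitrogen path would have the lower barrier does not hold: the barrier in electronic energy above the separated molecules at ωB97M-V/def2-TZVP//B3LYP-D3(BJ)/def2-SVP in the gas phase on the methyl-bearing carbon at terminal nitrogen path, 13.1 kcal/mol, and that on the methyl-bearing carbon at substituted nitrogen path, 12.8 kcal/mol, are about the same.

What do the two saddle points look like? On both paths the reacting atoms form a ring of five atoms at the transition state. In the pairing of C1 with N3, N3-C1 at the transition state of the methyl-bearing carbon at substituted nitrogen path, 2.34 Å, is longer than N4-C7, 2.18 Å. In the swapped pairing, N3-C7 at the transition state of the methyl-bearing carbon at terminal nitrogen path, 2.26 Å, and N4-C1, 2.25 Å, are about the same.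

How far apart do the two barriers stand? The barrier in electronic energy above the separated molecules at ωB97M-V/def2-TZVP//B3LYP-D3(BJ)/def2-SVP in the gas phase of the methyl-bearing carbon at substituted nitrogen path and that of the methyl-bearing carbon at terminal nitrogen path lie 0.3 kcal/mol apart, which counts as about the same. The methyl-bearing carbon at substituted nitrogen path and the methyl-bearing carbon at terminal nitrogen path lie too close to name a winner.

Next come the transition states themselves. Bond orders are Wiberg bond orders in the IAO basis, at B3LYP-D3(BJ)/def2-SVP. How far have the new bonds come? The mean share of their change in bond order that the two forming bonds have made at the transition state of the methyl-bearing carbon at terminal nitrogen path, 24%, and that at the transition state of the methyl-bearing carbon at substituted nitrogen path, 24%, are about the same. As for the place on the path, the transition state is early in both paths. How evenly do the two forming bonds share the change? The synchronicity at the transition state of the methyl-bearing carbon at terminal nitrogen path, 0.96, is larger than that at the transition state of the methyl-bearing carbon at substituted nitrogen path, 0.84.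

Turning from the saddle points to the products, the reaction energy in electronic energy between the separate, relaxed molecules of the two sides at ωB97M-V/def2-TZVP//B3LYP-D3(BJ)/def2-SVP in the gas phase on the methyl-bearing carbon at terminal nitrogen path, -55.2 kcal/mol, and that on the methyl-bearing carbon at substituted nitrogen path, -55.7 kcal/mol, are about the same. The barriers can also be read at the level of the geometries themselves, where the barrier in electronic energy above the separated molecules at B3LYP-D3(BJ)/def2-SVP in the gas phase on the methyl-bearing carbon at terminal nitrogen path, 7.6 kcal/mol, and that on the methyl-bearing carbon at substituted nitrogen path, 6.9 kcal/mol, are about the same.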